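Let us put the step on the board and read the groups off it: `CC(C)[C:9]1=[C:7](C(F)(F)F)[CH2:6][S:1](=O)(=O)[CH2:4]1>>CC(C)[C:9]([C:7](C(F)(F)F)=[CH2:6])=[CH2:4].O=[S:1]=O`. The ring has five atoms: S1, C4, C9, C7 and C6. S1 carries two oxygens and sits between two methylene carbons, C4 and C6. C4 is joined to C9, which bears an isopropyl group. C6 is joined to C7, which bears a trifluoromethyl group. C9 and C7 share the ring double bond as drawn.

The step drawn here, read from left to right, is a cheletropic loss of sulfur dioxide from a 3-sulfolene to a diene.

Now we go through the bonds on the board one at a time. C6-S1 breaks, and C4-S1 breaks. C6-C7 rises to a double bond, and so does C9-C4. C7-C9 drops to a single bond. On the right, sulfur has left with both its oxygens as sulfur dioxide. The four carbons C4, C9, C7 and C6 remain as a chain, with the isopropyl group still on C9 and the trifluoromethyl group still on C7.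

What should happen, judged from the structures alone? The forecaster reasoned that two sigma bonds must be stretched against the gain of only one conjugated pi system. It judged that the two substituents would act mostly on the alkene carbons, and it expected a barrier in the range of unsubstituted rings of this type.

The two groups still make the ring lopsided, and that should matter for the two bonds to sulfur. The forecaster argued that a carbon leaving sulfur would take on some carbanion-like character as its bond lengthened. The trifluoromethyl group on C7 should stabilize negative charge at the adjacent C6, and the isopropyl group on C9 should slightly disfavour the same at C4. The forecaster concluded that C6-S1 would run ahead of C4-S1 along the path.

The forecaster expected one transition state, no intermediate and a path in one stage. It judged that the transition state would be central, since the step should be endothermic but not strongly so and both bonds should be well stretched there.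

Now we turn to the calculation and walk the path from the reactant end towards the product end. What follows is electronic energy at B3LYP-D3(BJ)/def2-SVP in the gas phase wherever nothing else is named, with each barrier counted from the minimum at the reactant end of the path. The charges are IAO charges and the bond orders are of Wiberg's kind, in the IAO basis. We keep our eyes on the two bonds that break, and we read their lengths and bond orders at each stop.

What do those two bonds look like on the way up? 25% into the stretch of the path in which the bonds change, the electronic energy at B3LYP-D3(BJ)/def2-SVP in the gas phase stands at 13.3 kcal/mol above the minimum at the reactant end of the path; C6-S1 is 2.12 Å long (bond order 0.55), C4-S1 is 1.96 Å long (0.64).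

Where is the top of the climb? The transition state comes at 50% of the stretch of the path in which the bonds change. The climb to it comes out as a 20.7 kcal/mol barrier in electronic energy above the minimum at the reactant end of the path at B3LYP-D3(BJ)/def2-SVP in the gas phase. Beside it we set a 35.4 kcal/mol barrier in electronic energy above the minimum at the reactant end of the path at ωB97M-V/def2-TZVP//B3LYP-D3(BJ)/def2-SVP in the gas phase.

For the height of the climb, the blind forecast of 33.0 kcal/mol for the barrier in electronic energy above the minimum at the reactant end of the path at B3LYP-D3(BJ)/def2-SVP in the gas phase lies 12.3 kcal/mol over the calculated value. The blind forecast that the transition state would be central holds: judged by how far the bond changes have come, the transition state is central.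

Do the two carbon-sulfur bonds change together or one after the other? Here we mark on the board where each one has gone through the middle of its change. C6-S1 reaches half of its change at 42% of the stretch of the path in which the bonds change, and C4-S1 reaches half of its change at 51% of that stretch. The blind forecast that C6-S1 would change before C4-S1 along the path has the numbers leaning in its favour: they put C6-S1 ahead, though not by enough on every measure for a firm call. As for the overall shape of the path, the forecast that the path would run in one stage holds: along the path the bonds change in one stage.

Now we cross to the far side of the top and ask what remains of the two bonds to sulfur at our last stop. 98% into the stretch of the path in which the bonds change, the electronic energy at B3LYP-D3(BJ)/def2-SVP in the gas phase stands at 10.0 kcal/mol above the minimum at the reactant end of the path; C6-S1 is 2.94 Å long (bond order 0.04), C4-S1 is 2.77 Å long (0.08).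

The point at 98% of that stretch is not the path's end: its energy stands 9.3 kcal/mol above the minimum at the product end of the path. The step has a reaction energy in electronic energy between the minima at the two ends of the path at B3LYP-D3(BJ)/def2-SVP in the gas phase that comes to 0.7 kcal/mol. The def2-SVP basis is too small for the bonds of oxidised sulfur. With the geometries unchanged, a better level, ωB97M-V/def2-TZVP, gives this step a reaction energy of +13.6 kcal/mol.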